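Look at the drawn step: `c1ccc(O[C:5](=[CH2:1])[CH2:7][N:2]=[N+:9]=[N-:8])cc1>>c1ccc(O[C:5]([CH2:1][N:8]=[N+:9]=[N-:2])=[CH2:7])cc1`. A phenoxy group sits on C5, the middle carbon of the allyl unit. C5 carries a double bond to C1 and a single bond to C7. C1 and C7 are both methylene carbons, and C7 bears the azide chain, which runs from N2 through N9 to the terminal N8. On the right of the arrow, the chain hangs from C1 through N8.

As drawn, from left to right, this step is a [3,3]-sigmatropic shift of an allylic azide (Winstein rearrangement). The molecules on the two sides of this step are the same, though atoms have changed places: the step is degenerate.

What has to happen to the bonds? N8-C1 forms and N2-C7 breaks. C7-C5 rises to a double bond and C5-C1 drops to a single bond. The phenoxy group stands on C5, the atom shared by both of these bonds.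

What has to be known next is the geometry of the saddle point. How long are the forming and breaking bonds there? The optimised structure has 2.06 Å for N8-C1 and 2.02 Å for N2-C7 at the transition state. For comparison, the ends of the path have an N2-C7 distance of 1.47 Å at the reactant end of the path and an N8-C1 distance of 1.48 Å at the product end of the path. Does the motion across the saddle point involve both bonds? The structure has a single imaginary frequency of 363i cm-1. In that mode, N8-C1 makes up 46% of the stretching of the two forming and breaking bonds in the imaginary mode, and N2-C7 makes up 54% of the stretching of the two forming and breaking bonds in the imaginary mode.

Distances are one measure; bond orders are another, and here the charges are IAO charges and the bond orders are of Wiberg's kind, in the IAO basis, at B3LYP-D3(BJ)/def2-SVP. How far has each bond come? In the calculation, N8-C1 stands at 42% of its change in bond order at the transition state, and N2-C7 stands at 55% of its change in bond order. The two forming and breaking bonds have made 48% of their change in bond order on average. What of the allyl carbons, where a double bond has to pass from one side of C5 to the other? The saddle point shows a bond order of 1.37 for C7-C5 and a bond order of 1.40 for C5-C1. Does the charge on the two methylene carbons shift? The calculation has -0.34 e on C1 at the reactant end of the path and -0.22 e on C1 at the transition state. Beside these stand -0.15 e on C7 at the reactant end of the path and -0.24 e on C7 at the transition state.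

Where between reactant and product does this structure lie? The saddle point is central, and along the path the bonds change in one stage.

How high is the climb? Unless the sentence names something else, read every energy as electronic energy at M06-2X/def2-TZVP on geometries from B3LYP-D3(BJ)/def2-SVP in the gas phase and every barrier as measured from the minimum at the reactant end of the path. The calculation gives a 28.9 kcal/mol barrier above the minimum at the reactant end of the path, in electronic energy at M06-2X/def2-TZVP//B3LYP-D3(BJ)/def2-SVP in the gas phase. Where does the step end? Computed, the step has a reaction energy that comes to -1.3 kcal/mol between the minima at the two ends of the path, in electronic energy at M06-2X/def2-TZVP//B3LYP-D3(BJ)/def2-SVP in the gas phase.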